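The forecaster thought first of the acetyl group on the negatively charged nitrogen, which was expected to pull electron density away from that end of the molecule. The step in question is drawn as `CC(=O)[N-:7][N+:3](C)=[CH2:9].c1cncc([C:2]#[CH:1])c1>>CC(=O)[N:7]1[N:3](C)[CH2:9][CH:1]=[C:2]1c1cccnc1`. As drawn, from left to right, this step is a 1,3-dipolar cycloaddition of an azomethine imine to an alkyne. Partner A is `[CH2:9]=[N+:3](C)[N-:7]C(C)=O`, which bears N3, N7 and C9, and partner B is `[CH:1]#[C:2]c1cccnc1`, which bears C1 and C2.

In partner A the methylene carbon C9 is doubly bonded to N3, which carries a formal positive charge and a methyl group, and N3 is bonded to N7, which carries a formal negative charge and the acetyl group. Partner B is a terminal alkyne: C1 bears the hydrogen, and C2 bears the pyridine ring. Two bonds form, C9-C1 and N7-C2. C9-N3 drops to a single bond, and the triple bond C1-C2 ends as a double bond in the product. The product as drawn holds a five-membered ring, with the acetyl group still on one nitrogen, the methyl group still on the other, and the pyridine ring on the carbon next to the acetyl-bearing nitrogen. Both formal charges are gone from it.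

The forecaster reasoned, mistakenly, that the pull on N7 would leave C9 as the nucleophilic end of the dipole, whereas in an azomethine imine that end is the terminal nitrogen, here N7. It expected the terminal carbon C1 to be the more electrophilic acceptor. The pyridine ring on C2 was thought to stabilize developing charge at that carbon, which should favor N7 attaching there. The forecaster concluded that the C9-C1 bond should be the further along at the saddle point and that the N7-C2 bond should lag behind it. Its distance for N7-C2 would be noticeably the longer of the two. The forecaster judged the dipole fairly reactive and the alkyne only mildly activated by the pyridine ring, and it drew its estimate of the barrier from that balance. It expected the forming bonds to be still long at the saddle point. It pictured a central transition state, one that would sit between reactant and product.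

The optimised saddle point supplies the distances. The carbon-carbon contact comes out as C9-C1 at 2.14 Å at the transition state. The forecast of 2.20 Å for C9-C1 turned out 0.06 Å too long, which counts as a hit. Turning to the contact between nitrogen and carbon, the structure has N7-C2 at 2.56 Å. The forecast of 2.48 Å for N7-C2 turned out 0.08 Å too short, which counts as a hit. For comparison with the finished ring, the product end of the path has C9-C1 at 1.51 Å at the product end of the path and N7-C2 at 1.42 Å.

By bond order is meant the Wiberg bond order in the IAO basis, by charge the IAO charge, at B3LYP-D3(BJ)/def2-SVP. With that measure, the saddle point has a bond order of 0.34 for C9-C1 at the transition state and a bond order of 0.16 for N7-C2. The two drawn multiple bonds come with a bond order of 1.41 for C9-N3 and a bond order of 2.50 for C1-C2. Expressed as progress, C9-C1 has covered 34% of the way to its product bond order, and N7-C2 has covered 15% of the way to its product bond order. The two forming bonds have made 24% of their change in bond order on average. The blind forecast that the transition state would be central does not hold: the saddle point is early. Along the path the bonds change in one stage.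

The separate partners can be compared through their frontier orbitals. Partner A has the HOMO of partner A at -6.0 eV at B3LYP-D3(BJ)/def2-SVP and the LUMO of partner A at -1.7 eV at B3LYP-D3(BJ)/def2-SVP. Partner B has the HOMO of partner B at -6.9 eV at B3LYP-D3(BJ)/def2-SVP and the LUMO of partner B at -1.5 eV at B3LYP-D3(BJ)/def2-SVP. Paired across the two molecules, these orbitals give two gaps. The gap from the HOMO of partner B to the LUMO of partner A at B3LYP-D3(BJ)/def2-SVP, 5.2 eV, is larger than the gap from the HOMO of partner A to the LUMO of partner B at B3LYP-D3(BJ)/def2-SVP, 4.6 eV. Charge at the saddle point is the next item: partner A has given up 0.04 e of charge at the transition state, and partner B has taken up 0.04 e of charge at the transition state.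

What follows is electronic energy at ωB97M-V/def2-TZVP on geometries from B3LYP-D3(BJ)/def2-SVP in the gas phase, with each barrier counted from the complex of the two partners, wherever nothing else is named. Reaching the geometry of the saddle point costs each partner energy. For partner A the calculation has an electronic distortion energy of partner A of 12.0 kcal/mol at B3LYP-D3(BJ)/def2-SVP in the gas phase. Partner B comes with an electronic distortion energy of partner B of 7.6 kcal/mol at B3LYP-D3(BJ)/def2-SVP in the gas phase. The other side of the ledger is an electronic interaction energy of -14.1 kcal/mol between the two distorted partners at the transition state at B3LYP-D3(BJ)/def2-SVP in the gas phase. For the step as a whole, the calculation arrives at a reaction energy that comes to -57.4 kcal/mol between the minima at the two ends of the path, in electronic energy at ωB97M-V/def2-TZVP//B3LYP-D3(BJ)/def2-SVP in the gas phase.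

Two continuum descriptions of the surroundings come next. At B3LYP-D3(BJ)/def2-SVP, in electronic energy, the SMD (solvation model based on density) continuum model of acetonitrile in place of the gas phase raises the barrier, counted from the separated molecules, by 1.2 kcal/mol. At B3LYP-D3(BJ)/def2-SVP, in electronic energy, the SMD (solvation model based on density) continuum model of toluene in place of the gas phase moves the barrier, counted from the separated molecules, by 0.8 kcal/mol: the two values count as about the same.

The height of the barrier itself is the remaining question. On the geometries optimised at B3LYP-D3(BJ)/def2-SVP, the saddle point's and those of the minima on both sides, the barrier in electronic energy above the complex of the two partners in the gas phase comes to 8.4 kcal/mol at B3LYP-D3(BJ)/def2-SVP, 9.3 kcal/mol at B3LYP/6-31G(d), 12.6 kcal/mol at M06-2X/6-311+G(d,p), 13.3 kcal/mol at M06-2X/def2-TZVP and 12.9 kcal/mol at ωB97M-V/def2-TZVP. The blind forecast of 17.0 kcal/mol for the barrier in electronic energy above the complex of the two partners at ωB97M-V/def2-TZVP//B3LYP-D3(BJ)/def2-SVP in the gas phase turned out 4.1 kcal/mol too high.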